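Which groups sit on or next to the reacting atoms in `COC[C-:10]([N+:9](C)=[CH2:6])[CH:8]=[C:5](C)[CH3:7]>>COC/[C:10]([N:9](C)[CH3:6])=[CH:8]/[C:5](C)=[CH2:7]`?

The step drawn here, read from left to right, is a [1,6] shift of hydrogen from a methyl group, cis to the dipole on the far carbon of the vinyl group, to the methylene end of a vinyl azomethine ylide, giving an N-methyl-1-aminodiene.

In the reactant, C7 is the methyl carbon that carries H7. It stands on C5, which also bears a second methyl group and is double-bonded to C8, a carbon with one hydrogen. C8 is joined to C10, the carbon with the formal negative charge, and C10 bears a methoxymethyl group. C10 is also bonded to N9, the nitrogen with the formal positive charge. N9 bears a methyl group and is double-bonded to the methylene carbon C6.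

Which bonds change? H7-C6 forms and H7-C7 breaks. C7-C5 rises to a double bond, and so does C8-C10. C5-C8 drops to a single bond, and N9-C6 drops to a single bond.

What is new in the product? The molecule `[CH2:7]=[C:5](C)/[CH:8]=[C:10](/COC)[N:9](C)[CH3:6]` is neutral: N9 now bears two methyl groups, one of them built on C6, and C7 is a methylene end on C5.

The class here is one where one molecule passes through the saddle point; the barriers stand above the reactant at its lowest located minimum, and B3LYP-D3(BJ)/def2-SVP, gas phase, supplied energies, geometries and harmonic frequencies.

To the electronic barrier is added the change in zero-point energy, the energy that a molecule's vibrations keep even at absolute zero.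

-2.1 kcal/mol: that is the correction of this step, whose barrier is 6.5 kcal/mol in electronic energy and 4.4 kcal/mol with zero-point energy.

127 steps of the class are counted: their median correction is -1.6 kcal/mol, and four of five run from -2.1 kcal/mol to -1.2 kcal/mol; this step's correction lies at the lower end of that range.

For a further step of the class: its electronic barrier less 1.6 kcal/mol, margin 0.5 kcal/mol: enough in at least four of five counted steps.

On this step the rule predicts 4.9 kcal/mol, the calculation finds 4.4 kcal/mol, 0.5 kcal/mol away, inside the margin.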